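Look at the groups that sit on the reacting atoms as drawn in `[C:8](=[NH:6])=[CH2:3].O=[CH:1][NH2:5]>>[H]/[N:6]=[C:8](/[CH2:3][CH:1]=O)[NH2:5]`. The bonds that change in this step: a carbon-carbon bond forms, a carbon-nitrogen bond forms, a carbon-nitrogen bond breaks and a carbon-carbon double bond becomes a single bond; the members of its class, steps that start from two molecules, drawn from a public data set and recomputed here, share this pattern. The class takes in which changing bonds share an atom and leaves out all else in a structure; in size the members go up to 10 non-hydrogen atoms. What are you given? One molecule is a ketenimine, a chain of three heavy atoms joined by two cumulated double bonds: the methylene end C3, the central carbon C8, and N6, which carries one hydrogen. C8 carries no hydrogen at all. The other molecule is formamide: C1 carries one hydrogen, a doubly bonded oxygen and the amino nitrogen N5, which has two hydrogens of its own. What must change? You find C3 and C1 unbonded on the left and bonded on the right, so C3-C1 forms. N5 is bonded to C1 on the left and to C8 on the right, so N5-C1 breaks and C8-N5 forms. C3-C8 drops to a single bond. Which atoms make up the ring at the saddle point? C3, C1, N5 and C8 form a ring of four, and N6 lies outside it. What is new in the product? C1 is now an aldehyde carbon bearing C3, C3 is a methylene link between C1 and C8, and C8 bears the amino group N5. Both barriers count from the separated molecules, at B3LYP-D3(BJ)/def2-SVP in the gas phase, with geometries and harmonic frequencies of that level; in this class two molecules meet at the saddle point. The energy that vibrations keep at absolute zero, the zero-point energy, differs between starting point and saddle point: that difference is added to the electronic barrier. In electronic energy the barrier is 42.5 kcal/mol, with zero-point energy 45.0 kcal/mol: this step's correction comes to +2.5 kcal/mol. 210 steps of the class are counted: their median correction is +1.1 kcal/mol, and four of five run from +0.3 kcal/mol to +1.9 kcal/mol; this step's correction lies over that range. With only the electronic barrier of a further step in hand: add 1.1 kcal/mol, keep 0.8 kcal/mol as margin; at least four of five counted steps lay inside. This step's own sum, 43.6 kcal/mol, misses the computed 45.0 kcal/mol by 1.4 kcal/mol: outside the margin.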